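How far apart do the two calculated barriers of this step lie, and what should I allow for on a next step of its kind?

Start with the drawing, `C#[C:2][C:3](C)([CH:1]=[O:4])[NH:5]C>>C#[C:2][CH:1]([OH:4])/[C:3](C)=[N:5]/C`, and with what sits at the reacting atoms: C3 carries a methyl group, the ethynyl group through C2, the aldehyde carbon C1 and the amine nitrogen N5, and N5 carries a methyl group and H5. A class here gathers steps in which the same bonds change; in this step a carbon-carbon bond forms, a hydrogen-oxygen bond forms, a carbon-carbon bond breaks, a hydrogen-nitrogen bond breaks, a carbon-nitrogen single bond becomes a double bond and a carbon-oxygen double bond becomes a single bond; its fellow members are steps that start from one molecule, from a public data set, recomputed here. In the steps of one class the same bonds change and the same ones share an atom; the members have at most 10 non-hydrogen atoms.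

The reactant is one open-chain molecule, an amino aldehyde in which C3 holds four different groups, and C1 bears the carbonyl oxygen O4 and one hydrogen. In this step the ethynyl group changes carbons: C3-C2 breaks and C1-C2 forms. H5 changes atoms as well: N5-H5 breaks and O4-H5 forms. C3-N5 rises to a double bond, and C1-O4 drops to a single bond. At the saddle point the reacting atoms C1, C2, C3, N5, H5 and O4 form a ring of six atoms. New in the product are a hydroxyl group on C1, which now also bears the ethynyl group, and an imine at C3.

Electronic energies in the gas phase, barriers from the minimum at the reactant end of the path; both levels on geometries from B3LYP-D3(BJ)/def2-SVP. From B3LYP/def2-SVP to B3LYP-D3(BJ)/def2-SVP this step's barrier goes from 36.6 kcal/mol to 37.4 kcal/mol: by +0.8 kcal/mol. The 60 steps of its class computed alike show -0.8 kcal/mol in the median for that change, eight of ten between -2.0 kcal/mol and +0.3 kcal/mol: this step lies over the upper end of that span. The class moves by -0.8 kcal/mol in the median, by less than its allowance; on a single step the median may help or not; for a next step computed alike expect the barrier at B3LYP-D3(BJ)/def2-SVP within 1.2 kcal/mol of its barrier at B3LYP/def2-SVP plus the class's median: eight of ten or more of the counted steps lay inside. With nothing added this step's barriers at B3LYP/def2-SVP and at B3LYP-D3(BJ)/def2-SVP lie 0.8 kcal/mol apart; once the median is added the distance is 1.6 kcal/mol (the sum: 35.8 kcal/mol): outside the allowance; for this one step adding the median widens the miss. The 60 steps counted include this step.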